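`CC[C:5]#[N+:1][CH2-:6].COC(=O)[CH:7]=[CH2:9]`

The question is what happens to the barrier and the transition state of a ring-closing addition when the group on C7 is a cyanomethyl group in place of a methoxycarbonyl group.

The methoxycarbonyl member is drawn as `CC[C:5]#[N+:1][CH2-:6].COC(=O)[CH:7]=[CH2:9]>>CC[C:5]1=[N:1][CH2:6][CH2:9][C@@H:7]1C(=O)OC`, and the cyanomethyl member as `CC[C:5]#[N+:1][CH2-:6].N#CC[CH:7]=[CH2:9]>>CC[C:5]1=[N:1][CH2:6][CH2:9][C@@H:7]1CC#N`. Both start from the nitrile ylide `[CH2-:6][N+:1]#[C:5]CC`, in which C5 carries an ethyl group and N1 stands between C5 and the methylene end C6. In each alkene, C7 carries the varied group and C9 is the terminal carbon. Two bonds form, C5-C7 and C6-C9. The product `CC[C:5]1=[N:1][CH2:6][CH2:9][C@@H:7]1C(=O)OC` holds a five-membered ring, and `CC[C:5]1=[N:1][CH2:6][CH2:9][C@@H:7]1CC#N` holds one too. The varied group therefore sits on C7, an atom that gains a bond. In the methoxycarbonyl member its carbonyl carbon is bonded to C7 itself. In the cyanomethyl member a methylene carbon stands between C7 and the cyano group.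

The forecaster reasoned that the high-lying filled orbital of the ylide would interact best with an alkene whose empty orbital was pulled down by a conjugated acceptor. It expected the cyano group to act only through induction, leaving an essentially unactivated alkene. The ester carbonyl should conjugate with the double bond and lower its empty orbital. The forecaster concluded that the methoxycarbonyl member would have the lower barrier by a clear margin.

For the energies from here on, unless something else is named, barriers are counted from the separated molecules and given in electronic energy, in the gas phase, at ωB97M-V/def2-TZVP//B3LYP-D3(BJ)/def2-SVP. As to which member comes out below the other, the blind forecast that the methoxycarbonyl member would have the lower barrier holds: the barrier in electronic energy above the separated molecules at ωB97M-V/def2-TZVP//B3LYP-D3(BJ)/def2-SVP in the gas phase for the methoxycarbonyl member, -0.6 kcal/mol, is lower than that for the cyanomethyl member, 3.1 kcal/mol. On the size of the gap, the blind forecast of 6.0 kcal/mol for the gap by which the methoxycarbonyl member would lie below the other, both barriers taken in electronic energy above the separated molecules at ωB97M-V/def2-TZVP//B3LYP-D3(BJ)/def2-SVP in the gas phase, came out 2.3 kcal/mol too large. In the calculation, the barrier in electronic energy above the separated molecules at ωB97M-V/def2-TZVP//B3LYP-D3(BJ)/def2-SVP in the gas phase of the methoxycarbonyl member lies 3.7 kcal/mol below that of the cyanomethyl member. The calculation adds that the barrier in electronic energy above the separated molecules at B3LYP-D3(BJ)/def2-SVP in the gas phase for the methoxycarbonyl member, -4.2 kcal/mol, is lower than that for the cyanomethyl member, 0.4 kcal/mol.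

For the transition states, by bond order is meant the Wiberg bond order in the IAO basis, by charge the IAO charge, at B3LYP-D3(BJ)/def2-SVP. The optimised structures show that the transition state is early in both members. The varied group stands on C7. The first bond to ask about is therefore the one that C7 makes to C5.

Here, C5-C7 at the transition state of the methoxycarbonyl member, 2.54 Å, is longer than that bond at the transition state of the cyanomethyl member, 2.44 Å. At the terminal carbon, C6-C9 at the transition state of the cyanomethyl member, 2.46 Å, is shorter than that bond at the transition state of the methoxycarbonyl member, 2.54 Å. Within the methoxycarbonyl member, C5-C7 at the transition state of the methoxycarbonyl member, 2.54 Å, and C6-C9, 2.54 Å, are about the same. Within the cyanomethyl member, C5-C7 at the transition state of the cyanomethyl member, 2.44 Å, and C6-C9, 2.46 Å, are about the same, and C6-C9 and C5-C7 are about equally far along at the transition state of the cyanomethyl member.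

Next come the charges on the four reacting carbons, starting with the one that bears the group. On that atom, the charge on C7 at the transition state of the cyanomethyl member, -0.15 e, is more positive than that at the transition state of the methoxycarbonyl member, -0.21 e. At its partner, the charge on C5 at the transition state of the methoxycarbonyl member, 0.08 e, is more positive than that at the transition state of the cyanomethyl member, 0.03 e. At the methylene end of the ylide, the charge on C6 at the transition state of the methoxycarbonyl member, -0.28 e, is more negative than that at the transition state of the cyanomethyl member, -0.24 e. At the terminal alkene carbon, the charge on C9 at the transition state of the methoxycarbonyl member, -0.28 e, is more positive than that at the transition state of the cyanomethyl member, -0.32 e.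

At the end of the step, the reaction energy in electronic energy between the separate, relaxed molecules of the two sides at ωB97M-V/def2-TZVP//B3LYP-D3(BJ)/def2-SVP in the gas phase for the cyanomethyl member, -78.3 kcal/mol, and that for the methoxycarbonyl member, -78.1 kcal/mol, are about the same.

Does the C6-C9 distance at the transition state go along with the barrier in this pair?

In this pair the lower barrier in electronic energy above the separated molecules at ωB97M-V/def2-TZVP//B3LYP-D3(BJ)/def2-SVP in the gas phase goes with the longer C6-C9 distance at the transition state.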